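Reading the drawing, `C[c:5]1[n:6][cH:2][cH:3][n:1][n:7]1.COC(=O)[C:4](SC)=[CH2:10]>>COC(=O)[C@:4]1(SC)[C@@H:3]2[CH:2]=[N:6][C@@:5](C)([N:7]=[N:1]2)[CH2:10]1`, for what sits on the reacting atoms. C5 carries a methyl group and stands between N6 and N7 in the six-membered ring. C3 carries a hydrogen and has N1 and C2 as ring neighbours. On the alkene, C4 carries the ester group and the methylthio group, and C10 is the methylene end. As drawn, C5-C10 forms and C3-C4 forms. C10-C4 drops to a single bond. N7-N1 rises to a double bond. N6-C2 rises to a double bond.

As drawn, from left to right, this step is a Diels-Alder reaction of an azine with an alkene.

From the structures one would expect C10 to be the nucleophilic end of the alkene. The forecaster mistook C5, with a nitrogen on each side, for the most electrophilic ring carbon, which in this triazine is C2; C3, with only one nitrogen neighbour, should still be less electrophilic than C5. With those ends matched, C5-C10 should change before C3-C4. The methylthio group should stabilise charge on C4 very well, so the path should run in two stages through a single barrier. The forecaster pictured C3-C4 closing afterward on a flat shelf. The forecaster concluded that the transition state would be central, with one bond largely made and the other barely started. The ester group would partly cancel the donor effect of the sulfur, and the methyl group on the ring should slightly lower its reactivity, so the barrier should stay moderate.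

Now the path itself. For the numbers, unless something else is named, an energy here is an electronic energy at B3LYP-D3(BJ)/def2-SVP in the gas phase, and a barrier is counted from the complex of the two partners. The charges are IAO charges and the bond orders are of Wiberg's kind, in the IAO basis.

The atoms to watch are C5, C10, C3 and C4: 4% into the stretch of the path in which the bonds change, the electronic energy at B3LYP-D3(BJ)/def2-SVP in the gas phase stands at 10.6 kcal/mol above the complex of the two partners; C5-C10 is 2.45 Å long (bond order 0.08), C3-C4 is 2.72 Å long (0.04).

Where does the transition state lie? The transition state lies at 48% of the stretch of the path in which the bonds change. The blind forecast that the transition state would be central holds: judged by how far the bond changes have come at the transition state, 43% on average (under 40% early, over 60% late), the transition state is central; the per cent of the stretch says where it lies on the way, which is another measure.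

How high is that point? The calculation gives a 27.7 kcal/mol barrier in electronic energy above the complex of the two partners at ωB97M-V/def2-TZVP//B3LYP-D3(BJ)/def2-SVP in the gas phase. Along the path itself it comes to a 25.6 kcal/mol barrier in electronic energy above the complex of the two partners at B3LYP-D3(BJ)/def2-SVP in the gas phase. The blind forecast of 22.0 kcal/mol for the barrier in electronic energy above the complex of the two partners at B3LYP-D3(BJ)/def2-SVP in the gas phase lies 3.6 kcal/mol under the calculated value.

Do C5-C10 and C3-C4 change together or one after the other? C5-C10 is half changed at 44% of the stretch of the path in which the bonds change, and C3-C4 is half changed at 66% of that stretch. At the transition state, C5-C10 is further along than C3-C4. As for the sequence, the blind forecast that C5-C10 would change before C3-C4 along the path holds: along the path C3-C4 lags behind C5-C10. The forecast that the path would run in two stages does not hold: the path runs in one stage.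

Back to the atoms C5, C10, C3 and C4: 97% into the stretch of the path in which the bonds change, the electronic energy at B3LYP-D3(BJ)/def2-SVP in the gas phase stands at 7.3 kcal/mol above the complex of the two partners; C5-C10 is 1.58 Å long (bond order 0.91), C3-C4 is 1.74 Å long (0.81).

At 97% of that stretch the path is not yet at its end: the energy there lies 6.8 kcal/mol above the minimum at the product end of the path. In the calculation the step has a reaction energy of 0.5 kcal/mol in electronic energy between the minima at the two ends of the path at B3LYP-D3(BJ)/def2-SVP in the gas phase. This step's reaction energy is better taken from ωB97M-V/def2-TZVP, which on the same geometries gives -6.6 kcal/mol. In electronic energy the step is therefore downhill, not uphill.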